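A: On seeing `Cc1cccc(C#C[C@H](C)O[c:9]2ccc[c:7](Cl)[cH:1]2)n1.[CH3:2]>>Cc1cccc(C#C[C@H](C)O[C:9]2C=CC=[C:7](Cl)[C@@H:1]2[CH3:2])n1`, the forecaster reasoned that the ring would pay for the new sigma bond with a real electronic barrier.

B: Read the drawing for me first.

A: C1 carries a hydrogen and sits between C9, which bears the ether oxygen, and C7, which bears the chlorine. C2 is the carbon of the methyl radical. In the product C1 carries that methyl group beside its hydrogen. C1-C2 forms, and C9-C1 and C7-C1 each drop to a single bond. The step is an addition of a small carbon radical to a carbon of a six-membered aromatic ring.

B: Did the forecaster think the two substituents would help?

A: It expected the oxygen lone pair to stabilize the radical and the chlorine to offer a smaller stabilization. It argued that the methyl radical should be nearly neutral in polarity, so these effects should lower the barrier only slightly.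

B: And the flanking groups, or the alkyne and pyridine at the far end?

A: The flanking groups should add a small penalty, and the distant alkyne and pyridine groups should matter little.

B: So what would make up the free energy barrier?

A: The forecaster expected the entropy lost on joining two separated species to be the main term at standard pressure. The methyl radical should give up its translational and rotational freedom.

B: And the forming bond?

A: The forecaster judged the addition exothermic and the transition state early. The forming bond should stay long there.

B: Now the calculation.

A: The measure is gas-phase free energy (298 K and 1 atm, low modes treated after Grimme), from the separated molecules. Both geometries and energies come from OrbMol v2 (a neural network potential).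

B: How high is the step?

A: The calculation yields a barrier of 17.8 kcal/mol. The blind guess of 17.5 kcal/mol for the barrier turned out 0.3 kcal/mol too low. The path was traced from a single starting conformer.

B: And between the two sides?

A: Next comes a reaction energy of -6.4 kcal/mol, between the separate, relaxed molecules of the two sides.

B: Now the ring bonds around C1.

A: The ring shows C9-C1 of length 1.39 Å at the path's reactant end and C7-C1 at 1.38 Å in the path's first minimum. The second picture has C9-C1 at 1.42 Å at the saddle point and C7-C1 at 1.40 Å in the transition structure. The third picture has C9-C1 of length 1.50 Å at the product end of the path and C7-C1 at 1.50 Å at the path's product end.

B: And the new bond, C1-C2?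

A: The optimised adduct has C1-C2 at 1.54 Å at the path's end. Set beside that stands C1-C2 at 2.20 Å in the transition structure. The forecast of 2.28 Å for C1-C2 came out 0.08 Å too long. The potential was fitted to ωB97M-V/def2-TZVPD. The energy of the separated reactants was raised by four tenths of a kcal/mol, to agree with DFT on steps of this kind.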